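What can be read off the drawing alone? The reactant is `C=[CH:1][NH:8][CH2:9][NH:4]C(N)N`. C1 is the inner carbon of a vinyl group and is bonded to N8. N8 carries one hydrogen and is bonded to the methylene carbon C9. C9 sits between two nitrogens, N8 and N4. N4 in turn holds a carbon that bears two amino groups. The products are `C=[CH:1][NH:4]C(N)N` and `[NH:8]=[CH2:9]`. To get there, N4-C1 forms, N8-C1 breaks and C9-N4 breaks, while C9-N8 rises to a double bond. The four atoms C1, N8, C9 and N4 make up a ring of four atoms at the transition state.

What would somebody say who has only this drawing? The forecaster reasoned that a shift through a ring of four atoms should cost more than an ordinary polar rearrangement. It thought that C9-N4 should be weak because C9 lies between two nitrogens, and that the lone pair of N8 would push in as N4 leaves. The forecaster argued that N8-C1 should resist because the neighbouring alkene would stiffen it, so that C9-N4 would change before N8-C1. The forecaster inferred that bonding to C1 would already look like the product at the top, so the transition state should be late. It concluded that two bond breakings so separated should give a path in two stages.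

None of this can be weighed until the terms are fixed. For the energies, the level is B3LYP-D3(BJ)/def2-SVP in the gas phase and the energies are given in electronic energy, unless something else is named; a barrier is counted from the minimum at the reactant end of the path. For the bonding, the charges are IAO charges and the bond orders are of Wiberg's kind, in the IAO basis.

Where do the four ring atoms stand at the opening of the stretch in which the bonds change, and what has been paid by then? In the calculation, at 2% of the stretch of the path in which the bonds change the electronic energy at B3LYP-D3(BJ)/def2-SVP in the gas phase is 33.3 kcal/mol above the minimum at the reactant end of the path, with N4-C1 at 2.17 Å (bond order 0.09), N8-C1 at 1.44 Å (1.06), C9-N4 at 1.44 Å (1.01).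

How high is the top? The path passes over a barrier of 78.1 kcal/mol in electronic energy above the minimum at the reactant end of the path at B3LYP-D3(BJ)/def2-SVP in the gas phase. A second functional on the same geometry yields a barrier of 75.5 kcal/mol in electronic energy above the minimum at the reactant end of the path at ωB97M-V/def2-TZVP//B3LYP-D3(BJ)/def2-SVP in the gas phase. On the height, then: the blind forecast of 45.0 kcal/mol for the barrier in electronic energy above the minimum at the reactant end of the path at B3LYP-D3(BJ)/def2-SVP in the gas phase lies 33.1 kcal/mol under the calculated value.

Where along the stretch does that top lie? The transition state comes at 49% of the stretch of the path in which the bonds change. The blind forecast that the transition state would be late does not hold: judged by how far the bond changes have come, the transition state is central.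

The next thing to know is what remains of the old bonds on the far side of the top, and whether N4 has settled on C1. On the way to the products, at 76% of the stretch of the path in which the bonds change the electronic energy at B3LYP-D3(BJ)/def2-SVP in the gas phase is 60.5 kcal/mol above the minimum at the reactant end of the path, with N4-C1 at 1.45 Å (bond order 1.00), N8-C1 at 2.32 Å (0.07), C9-N4 at 1.92 Å (0.30).

Which of the bonds at N4 goes ahead of the other? The computed sequence is clear on this pair: along the path N4-C1 changes before C9-N4. As to the two breaking bonds, the blind forecast that C9-N4 would change before N8-C1 along the path has the numbers leaning against it: they put N8-C1 ahead, though not by enough on every measure for a firm call.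

Is there a pause anywhere on the way? Regarding the profile as a whole, the forecast that the path would run in two stages does not hold: the path has a single stage.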